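Which bonds have to be made and broken in `c1cc([C:9]#[CH:6])ccn1.C[S:3][OH:8]>>C[S@:3](/[CH:6]=[CH:9]/c1ccncc1)=[O:8]`? The step drawn here, read from left to right, is a syn addition of a sulfenic acid to an alkyne over five centres, giving the vinyl sulfoxide. Two bonds form, C9-H8 and C6-S3, and one breaks, O8-H8.

What are the two molecules? One is a pyridine, a six-membered ring with one nitrogen, and it carries an ethynyl group on the ring carbon opposite that nitrogen. C9 is the alkyne carbon bonded to the ring, and C6 is the terminal alkyne carbon, which bears a hydrogen. The other molecule is methanesulfenic acid: S3 bears a methyl group and O8, and O8 bears H8.

Where does each reacting atom end up? H8 passes from O8 to C9, and C9 then bears the pyridine ring and the former H8. C6 bears S3 and its hydrogen. C9-C6, drawn triple in the alkyne, is drawn double in the product, with the sulfur and the pyridine ring trans across it. The oxygen, now without hydrogen, is drawn with a double bond to sulfur, and the sulfur, bearing methyl, oxygen and C6, is drawn as a stereocentre.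

A barrier is counted from the separated molecules; every structure stays as optimised in the gas phase; a solvent model changes the energy alone; the barriers told here are electronic energies, all at B3LYP-D3(BJ)/def2-SVP. For this step a barrier of 8.9 kcal/mol in the gas phase stands beside one of 10.5 kcal/mol in a conductor-like polarizable continuum model of acetonitrile; the shift with the change of medium is +1.6 kcal/mol. In the class as counted, 338 steps, the median shift of the barrier is +3.0 kcal/mol; eight of ten lie between +2.3 kcal/mol and +3.7 kcal/mol; this step, itself counted, lies below that span. Where a further step of this class comes in, its barrier in the gas phase plus 3.0 kcal/mol stands for the one in the conductor-like model of acetonitrile, in most cases within 0.7 kcal/mol, the farthest that the span runs from its median; what the margin covers is the shift's spread among the counted steps, not a model's error. On the present step 8.9 kcal/mol plus 3.0 kcal/mol comes out at 11.9 kcal/mol, beside 10.5 kcal/mol computed in the conductor-like model of acetonitrile, a distance of 1.4 kcal/mol, outside the margin; had nothing been added, 1.6 kcal/mol would lie between the two.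

How often such an estimate holds was counted on some computed cases of the class; for further cases it may hold less often.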